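Which bonds have to be broken and made in `CC(C)c1ccc(-[c:7]2[n:2][n:8][n:4](C)[n:6]2)cc1>>CC(C)c1ccc([C:7]#[N+:6][N-:4]C)cc1.[N:2]#[N:8]`? C7-N2 and N4-N8 break, and no new bond forms between atoms that were apart: the other two bonds to watch, C7-N6 and N8-N2, are present on both sides of the arrow and are drawn as triple bonds on the right. As drawn, from left to right, this step is a loss of dinitrogen from a 2,5-disubstituted tetrazole to a nitrile imine.

Read the reactant, `CC(C)c1ccc(-[c:7]2[n:2][n:8][n:4](C)[n:6]2)cc1`, with me. It holds a five-membered ring of one carbon and four nitrogens. Walk round it by the labels: C7 is bonded to N2, N2 to N8, N8 to N4, N4 to N6, and N6 back to C7. What sits on those atoms? C7 is the ring carbon, and it carries a benzene ring; on that benzene ring, para to C7, stands an isopropyl group. N4 carries a methyl group. N2, N8 and N6 carry no substituent at all. So you have two substituted ring atoms, C7 and N4, and N6 stands between them, bonded to both.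

And the bonds that break? Each of them runs from a substituted atom to one of the two bare nitrogens, N2 and N8. Cut C7-N2 and N4-N8, and you can see what leaves the ring: N2 and N8, still bonded to each other. That is the second product, dinitrogen, `[N:2]#[N:8]`, with N8-N2 drawn as a triple bond.

What remains? You are left with an open chain of three atoms, C7, N6 and N4, in `C[N-:4][N+:6]#[C:7]c1ccc(C(C)C)cc1`. The benzene ring with its isopropyl group stays on C7, and the methyl group stays on N4, at the far end of the chain. In this product C7-N6 is drawn as a triple bond, N6 bears a formal positive charge and N4 a formal negative charge. Now look back at the left side: the reactant is drawn with no formal charges. One molecule stands on the left of the arrow, and two stand on the right.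

A bond's progress is the share made of its change in Wiberg bond order from end to end of the path; the energies, electronic, in the gas phase, at B3LYP-D3(BJ)/def2-SVP, count from the minimum at the reactant end of the path. This step's barrier is 44.0 kcal/mol and its reaction energy +25.2 kcal/mol. The saddle point in numbers: C7-N2 1.83 Å (bond order 0.50) and N4-N8 2.14 Å (bond order 0.34). On the mean the two breaking bonds have come 69% of their way at the saddle point; the 215 steps of its class computed alike show a median of 68%, eight of ten between 67% and 70%: this step lies at the upper edge of that span, within a point of its end. Cut in two at their median reaction energy, +18.9 kcal/mol, these steps stand so: the less uphill half has its saddle points at a median of 68%, the other half at 68%: within a point of each other: in this class the two halves do not part; this step is of the more uphill half. Three classes computed alike, in the order of their median reaction energies, each with that median and with the median of how far the bonds have come at its saddle points: 120 steps of the kind a 1,3-dipolar cycloaddition of a nitrile oxide to an alkyne: -76.2 kcal/mol, 18%; 53 steps of the kind a transfer of two hydrogens from an amine borane to an imine: -19.8 kcal/mol, 38%; this step's own class, 215 steps: +18.9 kcal/mol, 68%. A next step of this step's class has 2 points to allow for around the class's median: eight of ten or more of its steps keep within that.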